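In `COC(=O)C[C:7]#[N+:8][S-:1].c1csc([CH:2]=[CH2:9])n1>>COC(=O)C[C:7]1=[N:8][S:1][C@H:2](c2nccs2)[CH2:9]1`, the left partner has C7 triple-bonded to N8, with S1 on N8, and a methylene on C7 that leads to the methyl ester group. N8 carries the plus charge and S1 the minus charge. On the right partner, C2 bears the thiazole ring, joined through the ring carbon that stands between sulfur and nitrogen, and C9 is a bare methylene end double-bonded to C2. Two bonds form, C7-C9 and S1-C2. C7-N8 drops to a double bond and C9-C2 drops to a single bond. The product is drawn with a five-membered ring that holds sulfur and nitrogen side by side.

As drawn, from left to right, this step is a 1,3-dipolar cycloaddition of a nitrile sulfide to an alkene.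

From these structures one would expect a poorly stabilised dipole to react readily. The forecaster reasoned that the sulfur-nitrogen linkage was weak. It reasoned that the thiazole ring should give the vinyl group a low-lying empty orbital, and that this orbital should push the barrier down further. It expected some cost from twisting the vinyl group out of conjugation with the ring. The ester chain was thought to add little. The forecaster argued that the alkene's pi bond and the dipole's weak pi system would give way to two sigma bonds plus a carbon-nitrogen double bond. It expected the step to run downhill, with the lost conjugation trimming the drop only slightly.

For the numbers that come now, energies are given in electronic energy at ωB97M-V/def2-TZVP//B3LYP-D3(BJ)/def2-SVP in the gas phase, unless something else is named, and a barrier is counted from the separated molecules. Counted that way, the climb to the saddle point comes out as a barrier of 6.2 kcal/mol in electronic energy above the separated molecules at ωB97M-V/def2-TZVP//B3LYP-D3(BJ)/def2-SVP in the gas phase. The blind forecast of 11.0 kcal/mol for the barrier in electronic energy above the separated molecules at ωB97M-V/def2-TZVP//B3LYP-D3(BJ)/def2-SVP in the gas phase lies 4.8 kcal/mol over the calculated value.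

Zero-point energy is the vibrational energy that a molecule keeps even at absolute zero. With that term included, the calculation has a barrier of 7.3 kcal/mol in electronic energy with zero-point energy above the separated molecules at ωB97M-V/def2-TZVP//B3LYP-D3(BJ)/def2-SVP in the gas phase. Enthalpy brings a barrier of 6.9 kcal/mol in enthalpy above the separated molecules at ωB97M-V/def2-TZVP//B3LYP-D3(BJ)/def2-SVP in the gas phase. Free energy then brings a barrier of 20.6 kcal/mol in free energy (harmonic, 1 atm) above the separated molecules at ωB97M-V/def2-TZVP//B3LYP-D3(BJ)/def2-SVP in the gas phase. A different handling of the low modes gives a barrier of 21.6 kcal/mol in free energy (low modes after Grimme, 1 atm) above the separated molecules at ωB97M-V/def2-TZVP//B3LYP-D3(BJ)/def2-SVP in the gas phase. The standard state comes last, with a barrier of 18.7 kcal/mol in free energy (harmonic, 1 M) above the separated molecules at ωB97M-V/def2-TZVP//B3LYP-D3(BJ)/def2-SVP in the gas phase. The low-mode handling under that state gives a barrier of 19.7 kcal/mol in free energy (low modes after Grimme, 1 M) above the separated molecules at ωB97M-V/def2-TZVP//B3LYP-D3(BJ)/def2-SVP in the gas phase.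

So far every barrier has started from the separated molecules. The count can start elsewhere too. From the complex of the two partners, the calculation has a barrier of 10.6 kcal/mol in electronic energy above the complex of the two partners at ωB97M-V/def2-TZVP//B3LYP-D3(BJ)/def2-SVP in the gas phase. Enthalpy from the same complex comes to a barrier of 9.9 kcal/mol in enthalpy above the complex of the two partners at ωB97M-V/def2-TZVP//B3LYP-D3(BJ)/def2-SVP in the gas phase. Free energy from there comes to a barrier of 12.8 kcal/mol in free energy (harmonic, 1 atm) above the complex of the two partners at ωB97M-V/def2-TZVP//B3LYP-D3(BJ)/def2-SVP in the gas phase.

Beyond the saddle point lies the product. The path ends with a reaction energy of -48.2 kcal/mol in electronic energy between the minima at the two ends of the path at ωB97M-V/def2-TZVP//B3LYP-D3(BJ)/def2-SVP in the gas phase. The geometry method gives a reaction energy of -38.0 kcal/mol in electronic energy between the minima at the two ends of the path at B3LYP-D3(BJ)/def2-SVP in the gas phase. The separated molecules show a reaction energy of -53.9 kcal/mol in electronic energy between the separate, relaxed molecules of the two sides at ωB97M-V/def2-TZVP//B3LYP-D3(BJ)/def2-SVP in the gas phase. The blind forecast of -48.0 kcal/mol for the reaction energy in electronic energy between the separate, relaxed molecules of the two sides at ωB97M-V/def2-TZVP//B3LYP-D3(BJ)/def2-SVP in the gas phase lies 5.9 kcal/mol over the calculated value.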